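Look at the two nitrogens, everyone. Here is the step as drawn: `CC[N:6](/[CH:3]=[N:1]/c1ccccc1Cl)[C:2](C)=O>>CC/[N:6]=[CH:3]/[N:1](c1ccccc1Cl)[C:2](C)=O`. On the left, N6 carries an ethyl group and the acetyl group, whose carbonyl carbon is C2. N6 is also joined to C3, a carbon with one hydrogen and a double bond to N1. N1 carries an aryl ring with a chlorine right beside the point of attachment. On the right, the acetyl group sits on N1 and the ethyl-bearing N6 is the doubly bonded nitrogen. So C2-N6 breaks and C2-N1 forms, while N6-C3 rises to a double bond and C3-N1 drops to a single bond. As drawn, from left to right, this step is a 1,3-shift of an acyl group between the two nitrogens of an amidine.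

What would you expect from these structures alone? The forecaster pictured C2 bridging both nitrogens at the saddle point. The forecaster reasoned that C2 would give up much of its conjugation with N6 on the way. The forecaster expected the lone pair on N1 to be a modest nucleophile, shared with the double bond and the aryl ring, but was mistaken about the double bond: an imine lone pair lies at right angles to that π bond. The chlorine should push that ring out of plane and hinder the approach of N1 to C2.

And where should the step end? The forecaster reasoned that the acetyl group would sit better on the alkyl-bearing N6. The forecaster argued that amide stabilisation would be diluted on N1. The chlorine was thought to press on the acetyl group there. The forecaster concluded that the rearranged isomer would be the less stable one, making the step uphill.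

Now let the calculation speak. For all that comes next, energies are given in electronic energy at ωB97M-V/def2-TZVP//B3LYP-D3(BJ)/def2-SVP in the gas phase and a barrier is counted from the reactant at its lowest located minimum, unless something else is named. How high is the climb? The calculation finds a barrier that comes to 40.5 kcal/mol in electronic energy above the reactant at its lowest located minimum at ωB97M-V/def2-TZVP//B3LYP-D3(BJ)/def2-SVP in the gas phase. On the height of that saddle point, the blind forecast of 27.0 kcal/mol for the barrier in electronic energy above the reactant at its lowest located minimum at ωB97M-V/def2-TZVP//B3LYP-D3(BJ)/def2-SVP in the gas phase turned out 13.5 kcal/mol too low.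

But from where do you count? The path has a minimum of its own at its reactant end. The same saddle point also has a barrier that comes to 37.4 kcal/mol in electronic energy above the minimum at the reactant end of the path at ωB97M-V/def2-TZVP//B3LYP-D3(BJ)/def2-SVP in the gas phase.

What happens if you keep the geometries and change the level? Keeping the structures of the saddle point and of the minima on both sides as B3LYP-D3(BJ)/def2-SVP gave them, the barrier in electronic energy above the reactant at its lowest located minimum in the gas phase is 38.8 kcal/mol at B3LYP-D3(BJ)/def2-SVP, 39.3 kcal/mol at B3LYP/6-31G(d), 37.8 kcal/mol at PBE0-D3(BJ)/def2-TZVP, 39.9 kcal/mol at ωB97X-D/def2-TZVP and 40.5 kcal/mol at ωB97M-V/def2-TZVP. Now measure each against the level of the geometry. From B3LYP-D3(BJ)/def2-SVP to B3LYP/6-31G(d)//B3LYP-D3(BJ)/def2-SVP the barrier, counted from the reactant at its lowest located minimum, moves by 0.5 kcal/mol: the two values count as about the same; both barriers are in electronic energy in the gas phase. Next, from B3LYP-D3(BJ)/def2-SVP to PBE0-D3(BJ)/def2-TZVP//B3LYP-D3(BJ)/def2-SVP the barrier, counted from the reactant at its lowest located minimum, moves by 1.0 kcal/mol: the two values count as about the same; both barriers are in electronic energy in the gas phase. Finally, from B3LYP-D3(BJ)/def2-SVP to ωB97X-D/def2-TZVP//B3LYP-D3(BJ)/def2-SVP the barrier, counted from the reactant at its lowest located minimum, rises by 1.1 kcal/mol; both barriers are in electronic energy in the gas phase.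

Where does the step lead? The path has a 4.6 kcal/mol reaction energy in electronic energy between the minima at the two ends of the path at ωB97M-V/def2-TZVP//B3LYP-D3(BJ)/def2-SVP in the gas phase. The same path shows a 5.9 kcal/mol reaction energy in electronic energy between the minima at the two ends of the path at B3LYP-D3(BJ)/def2-SVP in the gas phase. The two isomers have a 3.4 kcal/mol reaction energy in electronic energy between the reactant and the product, each at its lowest located minimum at ωB97M-V/def2-TZVP//B3LYP-D3(BJ)/def2-SVP in the gas phase. The blind forecast of 3.0 kcal/mol for the reaction energy in electronic energy between the reactant and the product, each at its lowest located minimum at ωB97M-V/def2-TZVP//B3LYP-D3(BJ)/def2-SVP in the gas phase turned out 0.4 kcal/mol too low, which counts as a hit.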